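Which bonds have to be made and which broken in `C/[N+:6]([CH2-:2])=[CH:1]/[C:9](C)=O.N#CC[CH:3]=[CH2:8]>>C[N:6]1[CH2:2][CH2:8][C@@H:3](CC#N)[C@@H:1]1[C:9](C)=O`? Two bonds form, C1-C3 and C2-C8, and no bond comes apart outright. C3-C8 and C1-N6 each drop to a single bond. C2-N6 and C1-C9 are drawn as single lines on both sides of the arrow, so the drawing alone says nothing about them.

The step drawn here, read from left to right, is a 1,3-dipolar cycloaddition of an azomethine ylide to an alkene.

On the left stands the ylide `[CH2-:2]/[N+:6](C)=[CH:1]\[C:9](C)=O`. C2 is a methylene end with a formal minus charge; N6 carries a formal plus charge, a methyl group and a double bond to C1; and C1 bears the acetyl group through C9. Beside it stands the alkene `[CH2:8]=[CH:3]CC#N`, whose C3 holds a cyanomethyl group and whose C8 is a methylene end. The product `C[C:9](=O)[C@H:1]1[C@H:3](CC#N)[CH2:8][CH2:2][N:6]1C` holds a five-membered ring with one nitrogen atom. That ring runs from N6 through C2, C8, C3 and C1 and back to N6, and the acetyl and cyanomethyl groups stay outside it, on the neighbouring carbons C1 and C3. The shape of the transition state on this path is endo, with the acetyl carbonyl group s-cis to the C1-N6 double bond.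

What has to be known before the step can be judged? How high is the saddle point? Where on the path does it lie? Does the path pass through one stage or several? And where does each new bond reach the midpoint of its change? A drawing answers none of these.

A sceptic wants the terms fixed ahead of any number. The bond orders are of Wiberg's kind, in the IAO basis. As for energies, the level is B3LYP-D3(BJ)/def2-SVP in the gas phase and the energies are given in electronic energy, unless something else is named; a barrier is counted from the complex of the two partners.

Now the path. The things to look at are the gaps between C1 and C3 and between C2 and C8, each with its bond order, and the energy that goes with them. 24% into the stretch of the path in which the bonds change, the electronic energy at B3LYP-D3(BJ)/def2-SVP in the gas phase stands at 7.1 kcal/mol above the complex of the two partners; C1-C3 is 2.68 Å long (bond order 0.12), C2-C8 is 2.39 Å long (0.21).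

The next thing to ask is where the top of the climb lies. The transition state comes at 38% of the stretch of the path in which the bonds change. Is that position to be called early or late? Judged by how far the bond changes have come, the transition state is early. And how high is that top? The calculation arrives at an 8.9 kcal/mol barrier in electronic energy above the complex of the two partners at B3LYP-D3(BJ)/def2-SVP in the gas phase. Beside it stands an 11.8 kcal/mol barrier in electronic energy above the complex of the two partners at ωB97M-V/def2-TZVP//B3LYP-D3(BJ)/def2-SVP in the gas phase.

What about the number of stages? The path has a single stage.

Each new bond can now be asked for its own midpoint. C1-C3 reaches half of its change at 63% of the stretch of the path in which the bonds change, and C2-C8 reaches half of its change at 44% of that stretch.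

Past the top, the same two gaps and the energy are what to look at again. 76% into the stretch of the path in which the bonds change, the electronic energy at B3LYP-D3(BJ)/def2-SVP in the gas phase stands at 11.4 kcal/mol below the complex of the two partners; C1-C3 is 2.13 Å long (bond order 0.61), C2-C8 is 1.62 Å long (0.93). The point at 76% of that stretch is not the path's end: its energy stands 25.6 kcal/mol above the minimum at the product end of the path. The step has a -37.0 kcal/mol reaction energy in electronic energy between the minima at the two ends of the path at B3LYP-D3(BJ)/def2-SVP in the gas phase.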